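`CC/[CH:7]=[N+:2](\C)[CH2-:1].C[C:4]#[C:3]Br`

C7 carries the group that varies: an ethyl group in `[CH2-:1]/[N+:2](C)=[CH:7]/CC`, a cyano group in `[CH2-:1]/[N+:2](C)=[CH:7]/C#N`. C7 is itself a reacting atom, one end of a chain of C1, N2 and C7. N2, next to it, bears a methyl group and the formal positive charge, and C1 at the other end is a bare methylene with the formal negative charge. The partner is the same in both reactions, `C[C:4]#[C:3]Br`, with bromine on C3 and a methyl group on C4. C7-C4 and C1-C3 form. The product is a five-membered ring.

What should the group on C7 do to the barrier? The forecaster reasoned that the chain would be the nucleophilic partner, giving electrons to the alkyne. It expected an ethyl group to act as a weak donor and to leave C7 available for bonding. The forecaster argued that a cyano group would pull charge from C7 and make the free chain less reactive. The forecaster expected the ethyl member to have the lower barrier and guessed a size for that gap.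

Unless something else is named, an energy here is an electronic energy at ωB97M-V/def2-TZVP on geometries from B3LYP-D3(BJ)/def2-SVP in the gas phase, and a barrier is counted from the separated molecules. The blind forecast that the ethyl member would have the lower barrier holds: the barrier in electronic energy above the separated molecules at ωB97M-V/def2-TZVP//B3LYP-D3(BJ)/def2-SVP in the gas phase for the cyano member, 2.4 kcal/mol, is higher than that for the ethyl member, -1.4 kcal/mol. As to the size of the gap, the blind forecast of 3.0 kcal/mol for the gap by which the ethyl member would lie below the other, both barriers taken in electronic energy above the separated molecules at ωB97M-V/def2-TZVP//B3LYP-D3(BJ)/def2-SVP in the gas phase, came out 0.8 kcal/mol too small, which counts as a hit.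

Member against member, the calculation finds that the barrier in electronic energy above the separated molecules at ωB97M-V/def2-TZVP//B3LYP-D3(BJ)/def2-SVP in the gas phase of the ethyl member lies 3.8 kcal/mol below that of the cyano member.

Where does C7-C4, the bond at the substituted atom, stand at each transition state? C7-C4 at the transition state of the cyano member, 2.62 Å, is shorter than that bond at the transition state of the ethyl member, 2.80 Å. The bond orders are of Wiberg's kind, in the IAO basis, at B3LYP-D3(BJ)/def2-SVP. On that measure, the share of its change in bond order that C7-C4 has made at the transition state of the cyano member, 16%, is larger than that at the transition state of the ethyl member, 10%.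

And the bond at the methylene end, C1-C3? C1-C3 at the transition state of the ethyl member, 2.66 Å, is longer than that bond at the transition state of the cyano member, 2.39 Å. The share of its change in bond order that C1-C3 has made at the transition state of the ethyl member, 12%, is smaller than that at the transition state of the cyano member, 22%.

How do the two bonds stand within each member? In the ethyl member, C1-C3 at the transition state of the ethyl member, 2.66 Å, is shorter than C7-C4, 2.80 Å, and at the transition state of the ethyl member, C1-C3 and C7-C4 are about equally far along. In the cyano member, C1-C3 at the transition state of the cyano member, 2.39 Å, is shorter than C7-C4, 2.62 Å. The transition state is early in both members.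

Where does the step end? For the two ring products, the reaction energy in electronic energy between the separate, relaxed molecules of the two sides at ωB97M-V/def2-TZVP//B3LYP-D3(BJ)/def2-SVP in the gas phase for the ethyl member, -99.8 kcal/mol, is lower than that for the cyano member, -83.6 kcal/mol.

Does the C1-C3 distance at the transition state go along with the barrier in this pair?

In this pair the lower barrier in electronic energy above the separated molecules at ωB97M-V/def2-TZVP//B3LYP-D3(BJ)/def2-SVP in the gas phase goes with the longer C1-C3 distance at the transition state.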